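Start with what sits where. In `c1ccc([N+:6](=[CH2:3])[O-:7])cc1` the nitrogen N6 carries a phenyl ring and O7, and its third neighbour is C3, a bare methylene end. N6 is drawn with a plus charge and O7 with a minus charge. In `C[C:5]#[C:9]c1ccco1` the triple bond joins C5 and C9: C5 carries a methyl group and C9 a furan ring. Neither carbon of that triple bond has a hydrogen on it. The product side is `C[C:5]1=[C:9](c2ccco2)[CH2:3][N:6](c2ccccc2)[O:7]1`, which holds a five-membered ring.

Reading across the drawing, two bonds form: C3-C9 and O7-C5. So the methylene end goes onto the carbon with the furan ring, and the oxygen goes onto the carbon with the methyl group. C3-N6 drops to a single bond. The link between C5 and C9 is drawn as a double bond in the product, with the methyl and furan groups still in place. C9 is then bonded to C3, C5 and the furan ring, and C5 to O7, C9 and the methyl group. The drawn charges on N6 and O7 are gone, O7 stays bonded to N6 inside the new ring, and the phenyl ring stays on N6. As drawn, from left to right, this step is a 1,3-dipolar cycloaddition of a nitrone to an alkyne.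

Now the path itself, starting from the reactant end. What follows is electronic energy at B3LYP-D3(BJ)/def2-SVP in the gas phase, with each barrier counted from the complex of the two partners, wherever nothing else is named. The charges are IAO charges and the bond orders are of Wiberg's kind, in the IAO basis. The atoms to look at are C3, C9, O7 and C5, the four that make up the two new bonds. Once 1% of the stretch of the path in which the bonds change lies behind, the electronic energy at B3LYP-D3(BJ)/def2-SVP in the gas phase has come to 8.4 kcal/mol above the complex of the two partners; C3-C9 measures 2.74 Å (bond order 0.05), O7-C5 measures 2.57 Å (0.06).

On this path, where does the transition state lie? The transition state is reached at 40% of the stretch of the path in which the bonds change. And how high is it, at each of the two levels the calculation used? The climb comes out as a barrier of 14.4 kcal/mol in electronic energy above the complex of the two partners at B3LYP-D3(BJ)/def2-SVP in the gas phase, with a barrier of 16.7 kcal/mol in electronic energy above the complex of the two partners at ωB97M-V/def2-TZVP//B3LYP-D3(BJ)/def2-SVP in the gas phase beside it.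

Judged by the two new bonds, is this transition state early or late? Early or late is judged here by the bond orders: on average the two forming bonds have come 28% of their way at the transition state (early under 40%, late over 60%), which makes it early; the place on the way, in per cent of the stretch, is a second measure. Along the path the bonds change in one stage.

Now look again at C3 and C9, and at O7 and C5. Once 98% of the stretch of the path in which the bonds change lies behind, the electronic energy at B3LYP-D3(BJ)/def2-SVP in the gas phase has come to 31.9 kcal/mol below the complex of the two partners; C3-C9 measures 1.56 Å (bond order 0.96), O7-C5 measures 1.44 Å (0.98). The point at 98% of that stretch is not the path's end: its energy stands 12.7 kcal/mol above the minimum at the product end of the path. The step as a whole has a reaction energy of -44.6 kcal/mol in electronic energy between the minima at the two ends of the path at B3LYP-D3(BJ)/def2-SVP in the gas phase.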